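We begin at the reactant end of the path, before any bond has started to change, with the reaction as drawn: `O=[N+]([O-])c1ccc([C:7]#[N+:3][CH2-:9])cc1.c1coc([C:8]#[CH:5])c1>>O=[N+]([O-])c1ccc([C:7]2=[N:3][CH2:9][CH:5]=[C:8]2c2ccco2)cc1`. As drawn, from left to right, this step is a 1,3-dipolar cycloaddition of a nitrile ylide to an alkyne.

The nitrile ylide is `O=[N+]([O-])c1ccc([C:7]#[N+:3][CH2-:9])cc1`. Its chain of reacting atoms runs C7, N3, C9. C7 carries a phenyl ring with a nitro group in the para position, and it is drawn with a triple bond to N3. N3 bears a formal positive charge and has no substituent beyond C7 and C9. C9 is a methylene end with a formal negative charge: it carries two hydrogens and nothing else. The alkyne is `c1coc([C:8]#[CH:5])c1`. Its reacting carbons are C8 and C5. C8 bears a furan ring, joined through the ring carbon next to the furan oxygen. C5 is the terminal carbon of the alkyne and carries one hydrogen. Of the four carbons that take part, C7 and C8 each bear a ring as substituent, while C9 and C5 bear hydrogens alone.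

The drawn change pairs these atoms across the two molecules. C7-C8 forms as a new bond, joining the carbon that bears the nitrophenyl ring to the carbon that bears the furan ring. C9-C5 forms as the second new bond, joining the methylene end to the terminal alkyne carbon. Two bonds form, and none breaks. C8-C5, drawn triple in the alkyne, drops to a double bond. C9-N3 is drawn as a single bond on both sides of the arrow.

The product is `O=[N+]([O-])c1ccc([C:7]2=[N:3][CH2:9][CH:5]=[C:8]2c2ccco2)cc1`. It holds a five-membered ring of four carbons and one nitrogen. Going round that ring from C7, the atoms are N3, C9, C5 and C8, and the drawn double bonds join C7 to N3 and C5 to C8. The nitrophenyl ring stands on C7 and the furan ring on C8. C5 holds its one hydrogen, and C9 holds its two, now bonded to N3 and C5.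

At B3LYP-D3(BJ)/def2-SVP in the gas phase: electronic energies, counted from the complex of the two partners; a bond's progress is the share made of its change in Wiberg bond order between the path's two ends. The step has a barrier of 11.6 kcal/mol and a reaction energy of -83.4 kcal/mol. The saddle point has C7-C8 at 2.52 Å (bond order 0.14) and C9-C5 at 2.40 Å (bond order 0.24). 19%: so far, on the mean, the two forming bonds have come at the saddle point; over 94 steps of the class, computed alike, the median is 18%, and the middle eight tenths run from 15% to 20%: this step lies at the upper edge of that span, within a point of its end. Cut in two at their median reaction energy, -88.7 kcal/mol, these steps part so: the more downhill half has its saddle points at a median of 17%, the other half at 19%: in this class the bonds have come less far at the saddle points of the more downhill steps; this step is of the less downhill half. Three classes, computed alike and ordered by their median reaction energies, each with that median and, behind it, the median of how far the bonds have come at its saddle points: this step's class, 94 steps: -88.7 kcal/mol, 18%; a 1,3-dipolar cycloaddition of a diazo compound to an imine, 60 steps: -14.4 kcal/mol, 38%; a Cope rearrangement, 509 steps: -2.0 kcal/mol, 49%. In this step's class the bonds have come within 3 points of the class's median in eight of ten or more of the steps: so much to allow for on a next step of the class; less far the more downhill that next step is.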